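`COC/[CH:5]=[CH:6]/[CH:8]=[CH2:9].O=C[C:4](Cl)=[CH2:3]`

Look with me at the ring of six reacting atoms at the saddle point of this step: C5, C6, C8, C9, C4 and C3. Where do those atoms come from? You can read that off the step as drawn: `COC/[CH:5]=[CH:6]/[CH:8]=[CH2:9].O=C[C:4](Cl)=[CH2:3]>>COC[C@H:5]1[CH:6]=[CH:8][CH2:9][C@@:4](Cl)(C=O)[CH2:3]1`.

The step drawn here, read from left to right, is a Diels-Alder reaction.

Now read the two sides. In `[CH2:9]=[CH:8]/[CH:6]=[CH:5]/COC` the chain C5, C6, C8, C9 carries a methoxymethyl group on C5, and you see double bonds at C5 and at C9. In `[CH2:3]=[C:4](Cl)C=O` the atom C4 bears a chlorine and a formyl group and is double-bonded to C3. Which bonds must change? Two bonds form, C9-C4 and C5-C3, and a ring closes in the product. C8-C6 rises to a double bond. C4-C3, C6-C5 and C9-C8 each drop to a single bond.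

The saddle point and the minima on both sides were optimised at B3LYP-D3(BJ)/def2-SVP, and this saddle point is endo, with the formyl group s-cis to the reacting C4-C3 double bond. Every other level here is a single point on those geometries. So what do you want to ask? How high is the barrier at each level? What does each move away from the geometry's own level do to it? And what is the reaction energy at each level?

One convention comes ahead of any number: unless something else is named, an energy here is an electronic energy at B3LYP-D3(BJ)/def2-SVP in the gas phase and a barrier is counted from the separated molecules.

Take the shifts, with the levels in the order of their names. Start here: with B3LYP-D3(BJ)/def2-SVP as the reference, B3LYP/6-31G(d)//B3LYP-D3(BJ)/def2-SVP gives a barrier, counted from the separated molecules, that is 10.4 kcal/mol higher, in electronic energy in the gas phase. Now the next name: with B3LYP-D3(BJ)/def2-SVP as the reference, PBE0-D3(BJ)/def2-TZVP//B3LYP-D3(BJ)/def2-SVP gives a barrier, counted from the separated molecules, that is 1.3 kcal/mol higher, in electronic energy in the gas phase. Another name again: with B3LYP-D3(BJ)/def2-SVP as the reference, ωB97M-V/def2-TZVP//B3LYP-D3(BJ)/def2-SVP gives a barrier, counted from the separated molecules, that is 7.6 kcal/mol higher, in electronic energy in the gas phase. The last two levels share a functional and differ in basis set. For the first of this pair, with B3LYP-D3(BJ)/def2-SVP as the reference, ωB97X-D/6-311+G(d,p)//B3LYP-D3(BJ)/def2-SVP gives a barrier, counted from the separated molecules, that is 6.1 kcal/mol higher, in electronic energy in the gas phase. For the second, with B3LYP-D3(BJ)/def2-SVP as the reference, ωB97X-D/def2-TZVP//B3LYP-D3(BJ)/def2-SVP gives a barrier, counted from the separated molecules, that is 8.3 kcal/mol higher, in electronic energy in the gas phase.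

And the barriers themselves? In the same order, with the saddle point and the minima on both sides kept as optimised at B3LYP-D3(BJ)/def2-SVP, the barrier in electronic energy above the separated molecules in the gas phase comes to 7.2 kcal/mol at B3LYP-D3(BJ)/def2-SVP, 17.6 kcal/mol at B3LYP/6-31G(d), 8.5 kcal/mol at PBE0-D3(BJ)/def2-TZVP, 14.8 kcal/mol at ωB97M-V/def2-TZVP, 13.3 kcal/mol at ωB97X-D/6-311+G(d,p) and 15.5 kcal/mol at ωB97X-D/def2-TZVP.

Now the reaction energies, in that order again. The step has a reaction energy that comes to -46.7 kcal/mol in electronic energy between the separate, relaxed molecules of the two sides at B3LYP-D3(BJ)/def2-SVP in the gas phase. Next stands a reaction energy that comes to -35.9 kcal/mol in electronic energy between the separate, relaxed molecules of the two sides at B3LYP/6-31G(d)//B3LYP-D3(BJ)/def2-SVP in the gas phase. You then meet a reaction energy that comes to -49.6 kcal/mol in electronic energy between the separate, relaxed molecules of the two sides at PBE0-D3(BJ)/def2-TZVP//B3LYP-D3(BJ)/def2-SVP in the gas phase, and after it a reaction energy that comes to -48.1 kcal/mol in electronic energy between the separate, relaxed molecules of the two sides at ωB97M-V/def2-TZVP//B3LYP-D3(BJ)/def2-SVP in the gas phase. The pair that shares a functional comes at the end, with a reaction energy that comes to -49.3 kcal/mol in electronic energy between the separate, relaxed molecules of the two sides at ωB97X-D/6-311+G(d,p)//B3LYP-D3(BJ)/def2-SVP in the gas phase and a reaction energy that comes to -46.3 kcal/mol in electronic energy between the separate, relaxed molecules of the two sides at ωB97X-D/def2-TZVP//B3LYP-D3(BJ)/def2-SVP in the gas phase.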